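Looking at these two molecules, the forecaster thought at once of a four-centre exchange between them. Let us put both on the board. One reactant is `[H]/[N:1]=[CH:2]/C`, the other is `[H]/N=[C:9](\C)[NH2:8]`, and the single product is `[H]/N=[C:9](\C)[NH:1][C@H:2](C)[NH2:8]`. Reading the drawings side by side, N8-C2 forms, C9-N1 forms and C9-N8 breaks, and C2-N1 drops to a single bond. The reacting atoms C2, N1, C9 and N8 make a ring of four atoms at the saddle point. The amino group that sits on C9 in the reactant sits on C2 in the product, and nothing is lost.

Now the reasoning from the structures alone. The forecaster pictured the lone pair on N8 attacking C2 while N1 would attack C9. It reasoned that C9-N8 should loosen as N1 binds, so that C9 would keep its amidine-type character in the product. The forecaster argued that the ring of four would make the barrier demanding, although it thought the two nitrogen lone pairs would give a good nucleophilic push. The forecaster held that the methyl groups would hold back attack at each carbon slightly and would not decide the matter. Because the system is neutral and both new bonds are carbon-nitrogen single bonds, the forecaster expected a balanced transition state. It expected C9-N1 to be close to single-bond length but not yet there, and it expected C9-N8 to be stretched beyond a normal single bond yet not broken. The forecaster concluded that the transition state would be central, with C9 expected to hold partial bonds to three nitrogens at once.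

We turn to geometry at the saddle point. The calculation gives lengths of 1.57 Å for N8-C2 and 1.89 Å for C9-N1 and 1.57 Å for C9-N8 at the transition state. For the two bonds that form we note that N8-C2 at the transition state, 1.57 Å, is shorter than C9-N1, 1.89 Å. Around C9 we note that C9-N1 at the transition state, 1.89 Å, is longer than C9-N8, 1.57 Å.

Next we ask how far each bond has changed, and we need a convention for that: the bond orders are of Wiberg's kind, in the IAO basis and the charges are IAO charges, at B3LYP-D3(BJ)/def2-SVP on the data set's geometries. The calculation gives a bond order of 0.81 for N8-C2 at the transition state, a bond order of 0.49 for C9-N1 and a bond order of 0.79 for C9-N8. The former imine bond shows a bond order of 1.10 for C2-N1. As shares of the change: N8-C2 has made 79% of its change in bond order, and C9-N1 has made 42% of its change in bond order. For the breaking bond, C9-N8 has made 33% of its change in bond order. On the two new bonds, at the transition state, N8-C2 is further along than C9-N1. On the amino group's two attachments, at the transition state, C9-N8 is less advanced than N8-C2. Over the whole ring, on average the three forming and breaking bonds stand at 51% of their change in bond order at the transition state. The charges around the ring show C2 with a charge of 0.13 e, N1 with a charge of -0.61 e and C9 with a charge of 0.31 e. The fourth ring atom appears as N8 with a charge of -0.28 e.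

Now we need energies, and we fix the convention once: what follows is electronic energy at B3LYP-D3/TZVP in the gas phase wherever nothing else is named, with each barrier counted from the separate reactants, each as the data set optimised it on its own. The energies are the RGD1 data set's own, at B3LYP-D3/TZVP; the set assigned the saddle point to this reaction with a trained classifier and reports no path followed from it at a DFT level; bond orders and charges are ours, at B3LYP-D3(BJ)/def2-SVP on the data set's geometries. For the forward direction the calculation gives a barrier of 54.0 kcal/mol in electronic energy at B3LYP-D3/TZVP in the gas phase (above the separate reactants, each as the data set optimised it on its own). Between the two sides it gives a reaction energy of -15.8 kcal/mol in electronic energy at B3LYP-D3/TZVP in the gas phase (between the molecules of the two sides, each as the data set optimised it on its own). For the way back it gives a reverse barrier of 69.9 kcal/mol in electronic energy at B3LYP-D3/TZVP in the gas phase (above the product as the data set optimised it on its own).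

That leaves the items to be checked one by one against the board. On the height of the barrier: the blind forecast of 32.0 kcal/mol for the barrier in electronic energy at B3LYP-D3/TZVP in the gas phase (above the separate reactants, each as the data set optimised it on its own) came out 22.0 kcal/mol too low. On the character of the saddle point: the blind forecast that the transition state would be central holds: this is a central transition state. On the forming bond at C9: the blind forecast of 1.65 Å for C9-N1 at the transition state came out 0.24 Å too short. On the breaking bond at C9: the forecast of 1.70 Å for C9-N8 came out 0.13 Å too long, which counts as a hit.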